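Two cycloadditions are set side by side in this case. The ethyl member is drawn as `CC[N+:2](=[CH2:1])[O-:7].CC[CH:3]=[C:4](C)C>>CC[N:2]1[CH2:1][C@@H:3](CC)[C:4](C)(C)[O:7]1`, and the cyanomethyl member as `CC[N+:2](=[CH2:1])[O-:7].C[C:4](C)=[CH:3]CC#N>>CC[N:2]1[CH2:1][C@@H:3](CC#N)[C:4](C)(C)[O:7]1`. Both start from the same nitrone, `[CH2:1]=[N+:2]([O-:7])CC`, in which C1 is a methylene end doubly bonded to N2, N2 bears an ethyl group and a formal positive charge, and O7 bears the formal negative charge. The alkene partner is `CC[CH:3]=[C:4](C)C` in the ethyl member and `C[C:4](C)=[CH:3]CC#N` in the cyanomethyl member. In each alkene C4 carries two methyl groups, and C3 carries one hydrogen and the group under study. Two bonds form, C1-C3 and O7-C4, and the drawn product contains a ring of five atoms: C1, N2, O7, C4 and C3. On the way to that ring C1-N2 drops to a single bond, and C3-C4 drops to a single bond.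

The one change sits on C3, an atom that gains a bond: the group attached there is ethyl in one member and cyanomethyl in the other. Both groups join C3 through a methylene carbon. The difference lies one atom beyond it, where the methyl group of the ethyl member gives way to a cyano group.

From these structures the forecaster reasoned that the difference would be an inductive one acting through one saturated carbon. The forecaster argued that the cyano group would draw electron density out of the chain and deplete C3. C3 was thought to act as the nucleophilic end toward C1, and an alkene drained in this way should bond to C1 less readily. The forecaster thought that ethyl would leave the alkene richer in electrons. The forecaster expected the ethyl member to have the lower barrier and put a figure on the gap.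

The level is ωB97M-V/def2-TZVP//B3LYP-D3(BJ)/def2-SVP in the gas phase, the energies are given in electronic energy and a barrier is counted from the separated molecules, unless something else is named. The members are compared by their exo transition states, and the endo ones are left out. The blind forecast that the ethyl member would have the lower barrier does not hold: the barrier in electronic energy above the separated molecules at ωB97M-V/def2-TZVP//B3LYP-D3(BJ)/def2-SVP in the gas phase for the cyanomethyl member, 12.3 kcal/mol, is lower than that for the ethyl member, 14.3 kcal/mol. On the gap between the two members, the blind forecast of 1.3 kcal/mol for the gap by which the ethyl member would lie below the other, both barriers taken in electronic energy above the separated molecules at ωB97M-V/def2-TZVP//B3LYP-D3(BJ)/def2-SVP in the gas phase, came out 3.3 kcal/mol too large. In the calculation, the barrier in electronic energy above the separated molecules at ωB97M-V/def2-TZVP//B3LYP-D3(BJ)/def2-SVP in the gas phase of the ethyl member lies 2.0 kcal/mol above that of the cyanomethyl member.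

The two transition states come next. The charges are IAO charges and the bond orders are of Wiberg's kind, in the IAO basis, at B3LYP-D3(BJ)/def2-SVP. The varied group stands on C3. The question goes to C1-C3, the new bond at that atom, and then to O7-C4 at the other alkene carbon. The two members are about the same in the share of its change in bond order that C1-C3 has made, the share of its change in bond order that O7-C4 has made, the charge on C1, the charge on O7, the charge on C3 and the charge on C4, all at the transition state. At the transition state of the cyanomethyl member, C1-C3 and O7-C4 are about equally far along. On the position of the saddle point, the transition state is early in both members.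

The ring then stands finished in `CC[C@@H]1CN(CC)OC1(C)C` and `CCN1C[C@@H](CC#N)C(C)(C)O1`. For that end of the step, the reaction energy in electronic energy between the separate, relaxed molecules of the two sides at ωB97M-V/def2-TZVP//B3LYP-D3(BJ)/def2-SVP in the gas phase for the cyanomethyl member, -37.3 kcal/mol, is lower than that for the ethyl member, -35.3 kcal/mol. For the method that supplied the geometries, the barrier in electronic energy above the separated molecules at B3LYP-D3(BJ)/def2-SVP in the gas phase for the cyanomethyl member, 7.1 kcal/mol, is lower than that for the ethyl member, 9.0 kcal/mol.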